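How large is the correction to a barrier for a step like this one, and what margin do I keep on a further step?

Start with the ring of atoms in which the bonds change, read from the reaction `[N-:2]=[N+:5]=[O:7].Brc1ccc(C[C:3]#[CH:4])cc1>>Brc1ccc(C[c:3]2[o:7][n:5][n:2][cH:4]2)cc1`: at the saddle point the reacting atoms N2, N5, O7, C3 and C4 form a ring of five atoms. The step drawn here, read from left to right, is a 1,3-dipolar cycloaddition of nitrous oxide to an alkyne. Nitrous oxide is a chain of three atoms, with N2 at one end carrying the formal negative charge, N5 in the middle carrying the formal positive charge, and O7 at the other end, joined to N5 by a double bond. The alkyne has its triple bond between C3 and C4: C4 bears a hydrogen, and C3 bears a methylene group linked to a benzene ring with bromine para to it. Two bonds form, O7-C3 and N2-C4. O7-N5 drops to a single bond, and C3-C4 goes from triple to double. The product has a new ring with no formal charges: C3 now bears O7 beside the methylene group, and C4 bears N2 beside its hydrogen.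

In this class two molecules meet at the saddle point; its barriers here are measured from the separated molecules, at B3LYP-D3(BJ)/def2-SVP, gas phase, on that level's own geometries and harmonic frequencies. A barrier with zero-point energy is the electronic barrier plus the change in the energy that vibrations retain at absolute zero. In electronic energy the barrier is 22.0 kcal/mol, with zero-point energy 22.6 kcal/mol: this step's correction comes to +0.6 kcal/mol. With 119 of the class's steps counted the median correction is +0.6 kcal/mol; four in five range from +0.5 kcal/mol to +0.7 kcal/mol; the step told here lies inside that range. Add 0.6 kcal/mol to a further step's electronic barrier to estimate its barrier with zero-point energy; of the class's counted steps at least four in five lay within the margin, 0.1 kcal/mol. 22.0 kcal/mol plus 0.6 kcal/mol makes 22.6 kcal/mol; computed: 22.6 kcal/mol; the gap, 0.0 kcal/mol, lies inside the margin.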